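Let us start with what our forecaster could see: the structures, the bonds that change, the level and the medium. It could see no number of the calculation. So we put on the board what it had in front of it: `FC(F)(F)[C@@H:2]([C@H:9](F)[CH:6]=[CH2:1])[CH:4]=[CH2:7]>>FC(F)(F)/[CH:2]=[CH:4]/[CH2:7][CH2:1]/[CH:6]=[CH:9]/F`.

The step drawn here, read from left to right, is a Cope rearrangement.

Let us read the drawing slowly. C2 carries the trifluoromethyl group and C9 carries the fluorine, and these two carbons are joined to each other. C2 also carries the alkene C4-C7, and C9 carries the alkene C1-C6. Across the arrow, C1-C7 forms between the two methylene ends and C9-C2 breaks. C6-C9 and C2-C4 each rises to a double bond, while C1-C6 and C4-C7 each drops to a single bond.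

Now the forecaster's line of thought. The forecaster reasoned that both substituents should favour the product, since each would end up on an alkene carbon. It concluded that the barrier should sit below that of the unsubstituted parent diene. The forecaster reasoned that each half should gain some allyl-radical-like stabilization from its substituent, and that both partial bonds should be longer than in the parent. It expected C1-C7 to be slightly longer than C9-C2, because bond breaking should run a little ahead of bond making. The forecaster pictured a transition state balanced between reactant and product, with no strong lean to either side.

We keep all that on the left of the board and start filling in the right. What does the path look like? The path has a single stage. The saddle point carries a single imaginary frequency of 506i cm-1. It is a chair: the six atoms of the ring in which the bonds form and break lie roughly as in the chair form of cyclohexane, not as in its boat form.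

How far apart are the reacting carbons up there? We take the bond that must break, and the optimised structures have C9-C2 at 1.54 Å at the reactant end of the path and C9-C2 at 2.10 Å at the transition state. The forecast of 2.10 Å for C9-C2 turned out exactly right, which counts as a hit.

On the other side of the ring, the bond that must form has C1-C7 at 1.54 Å at the product end of the path and C1-C7 at 2.14 Å at the transition state. The forecast of 2.20 Å for C1-C7 turned out 0.06 Å too long, which counts as a hit.

Set side by side on the board, C9-C2 at the transition state, 2.10 Å, is shorter than C1-C7, 2.14 Å. The motion across the saddle point divides between the two: C1-C7 makes up 56% of the stretching of the two forming and breaking bonds in the imaginary mode, and C9-C2 makes up 44% of the stretching of the two forming and breaking bonds in the imaginary mode.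

Lengths alone leave us asking how far each bond has come, and for that we need a yardstick: by bond order is meant the Wiberg bond order in the IAO basis, by charge the IAO charge, at B3LYP-D3(BJ)/def2-SVP. The two partial bonds show a bond order of 0.42 for C1-C7 at the transition state and a bond order of 0.45 for C9-C2. What about the rest of the ring? The new alkene positions have a bond order of 1.37 for C6-C9 and a bond order of 1.38 for C2-C4. The old alkenes have a bond order of 1.48 for C1-C6 and a bond order of 1.49 for C4-C7. Counted against the two ends of the path, C1-C7 has made 42% of its change in bond order, and C9-C2 has made 53% of its change in bond order. The two forming and breaking bonds have made 48% of their change in bond order on average. The blind forecast that the transition state would be central holds: this is a central transition state.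

While we are at the saddle point, we can note the charges on the two carbons that part company. C9 has a charge of 0.19 e on C9 at the reactant end of the path and a charge of 0.18 e on C9 at the transition state. C2 has a charge of -0.16 e on C2 at the reactant end of the path and a charge of -0.20 e on C2 at the transition state.

That leaves the energies, the last column on the board, and first we fix our terms: the level is ωB97M-V/def2-TZVP//B3LYP-D3(BJ)/def2-SVP in the gas phase, the energies are given in electronic energy and a barrier is counted from the reactant at its lowest located minimum, unless something else is named. For the step from end to end we write down a -0.6 kcal/mol reaction energy in electronic energy between the reactant and the product, each at its lowest located minimum at ωB97M-V/def2-TZVP//B3LYP-D3(BJ)/def2-SVP in the gas phase. For the climb to the saddle point, the calculation gives a barrier of 39.1 kcal/mol in electronic energy above the reactant at its lowest located minimum at ωB97M-V/def2-TZVP//B3LYP-D3(BJ)/def2-SVP in the gas phase. The blind forecast of 29.0 kcal/mol for the barrier in electronic energy above the reactant at its lowest located minimum at ωB97M-V/def2-TZVP//B3LYP-D3(BJ)/def2-SVP in the gas phase turned out 10.1 kcal/mol too low.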